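Where along its path does the saddle point of the step `COC(=O)[C:6]#[N+:9][N-:5]C.FC(F)(F)[C:1]#[CH:3]>>COC(=O)[c:6]1[n:9][n:5](C)[cH:3][c:1]1C(F)(F)F` lie, and where does that stand among steps of its kind?

Let us start with the bonds that have to be made: C6-C1 forms and N5-C3 forms, two new bonds, each joining an end of one molecule to an end of the other. No bond breaks outright. C6-N9 is a triple bond on the left of the arrow, C1-C3 is a triple bond there too, and each of them stands as a ring bond on the right. N9 and N5 are bonded on both sides of the arrow.

The step drawn here, read from left to right, is a 1,3-dipolar cycloaddition of a nitrile imine to an alkyne.

Now take the molecules one at a time. The nitrile imine is `COC(=O)[C:6]#[N+:9][N-:5]C`. Its reacting ends are C6 and N5, with N9 between them. C6 has its triple bond to N9 and also carries the methyl ester group, joined through the carbonyl carbon of that group. N9 bears the formal positive charge and carries no group of its own; its only neighbours are C6 and N5. N5 bears the formal negative charge and carries a methyl group.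

The alkyne is `FC(F)(F)[C:1]#[CH:3]`. Its reacting ends are C1 and C3, the two carbons of the triple bond. C1 carries the trifluoromethyl group, joined through a carbon that bears three fluorines. C3 carries a hydrogen, which makes this a terminal alkyne.

The pairing as drawn joins the ester-bearing carbon C6 to the carbon C1 with the trifluoromethyl group, and the methyl-bearing nitrogen N5 to the hydrogen-bearing carbon C3. The product is `COC(=O)[c:6]1[n:9][n:5](C)[cH:3][c:1]1C(F)(F)F`. Read round its ring, the atoms run C6, N9, N5, C3, C1 and back to C6. The ester group and the trifluoromethyl group stand on neighbouring ring carbons, C6 and C1. The methyl group stays on N5, which is now bonded to both N9 and C3, and the hydrogen stays on C3. N9 remains the one ring atom that carries no group.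

At the saddle point the reacting atoms C6, N9, N5, C3 and C1 form a ring of five atoms, and C6-C1 and N5-C3 are its two forming bonds.

Energies are electronic, at B3LYP-D3(BJ)/def2-SVP in the gas phase, counted from the complex of the two partners; how far a bond has come means the share made of its change in Wiberg bond order between the path's two ends. 9.1 kcal/mol up to the saddle point, -111.0 kcal/mol from end to end of the path. The saddle point in numbers: C6-C1 2.38 Å (bond order 0.19) and N5-C3 2.41 Å (bond order 0.19). 14%: so far, on the mean, the two forming bonds have come at the saddle point; over 149 steps of the class, computed alike, the median is 15%, and the middle eight tenths run from 13% to 17%: this step lies at the lower edge of that span, within a point of its end. Cut in two at their median reaction energy, -107.9 kcal/mol, these steps part so: the more downhill half has its saddle points at a median of 14%, the other half at 16%: 2 points apart, the more downhill half the less far along, but step by step the tie is weak (a correlation of +0.44 between reaction energy and progress; under +0.50): in this class the two halves do not part clearly; this step is of the more downhill half. The 87 classes computed alike, cut in three by their median reaction energies: in the most downhill third (-107.9 kcal/mol to -31.5 kcal/mol) the classes' saddle points lie at a median of 27%, in the middle third at 39%, in the third at the uphill end (-9.5 kcal/mol to +39.7 kcal/mol) at 51%; this step's class, at -107.9 kcal/mol, is of the first third; for related steps textbooks know this direction, the more downhill the earlier the saddle point, as the Hammond postulate. In this step's class the bonds have come within 2 points of the class's median in eight of ten or more of the steps: so much to allow for on a next step of the class.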